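`[H]/[C-:5]=[N+:8](O)/[C:1](N)=C/C`

On the reacting atoms the drawing shows a hydrogen and a formal negative charge at C5, a hydroxyl group and a formal positive charge at N8, and an amino group at C1, which also bonds to an alkene carbon carrying a methyl group: `[H]/[C-:5]=[N+:8](O)/[C:1](N)=C/C>>C/C=[C:1](N)/[CH:5]=[N:8]/O`. The steps of one class all share one pattern of changing bonds between the same elements; in this step a carbon-carbon bond forms and a carbon-nitrogen bond breaks; the members are steps that start from one molecule, taken from a public data set and computed anew. In the steps of one class the same bonds change and the same ones share an atom; the members have at most 10 non-hydrogen atoms. The starting molecule is an open chain with N8 in the middle of the reacting atoms, joined to C5 by a double bond and to C1 by a single bond. C1 is the other carbon of the alkene. The two formal charges stand on neighbouring atoms and cancel, leaving a neutral molecule. C5 and C1 share N8 as a neighbour but have no bond between them as drawn. In this one step the C1-N8 bond breaks and the new bond C1-C5 forms, so the alkene carbon C1 passes from nitrogen to carbon. The product is an oxime with an alkene on its carbon: C5 now bears C1, N8 bears only C5 and the hydroxyl group, and the formal charges are gone. Gas phase, electronic energies, barriers from the minimum at the reactant end of the path; the geometries come from B3LYP-D3(BJ)/def2-SVP. This step's barrier is 41.8 kcal/mol at B3LYP-D3(BJ)/def2-SVP and 41.2 kcal/mol at ωB97M-V/def2-TZVP: it moves by -0.6 kcal/mol. Over 155 steps of the class, computed alike, that change has a median of +0.3 kcal/mol; its middle eight tenths run from -5.1 kcal/mol to +6.3 kcal/mol: this step lies inside that span. A small median move, +0.3 kcal/mol: the allowance is what to mind; for a next step computed alike expect the barrier at ωB97M-V/def2-TZVP within 6.0 kcal/mol of its barrier at B3LYP-D3(BJ)/def2-SVP plus the class's median: of the steps counted, eight of ten or more bear that out. This step's own barriers, 41.8 kcal/mol at B3LYP-D3(BJ)/def2-SVP and 41.2 kcal/mol at ωB97M-V/def2-TZVP, differ by 0.6 kcal/mol; the sum with the median, 42.1 kcal/mol, is 0.9 kcal/mol off, within the allowance; on this step the median added makes the miss larger, not smaller. This step belongs to the 155 steps counted.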